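What the forecaster could see was the drawn reaction, the list of bonds that change, and the question asked. What it could not see was any number from the calculation. The reaction is `C[OH:6].[H]/N=[C:7](\C)[CH:5](C)C>>C[CH2:5]C.[H]/N=[C:7](\C)[O:6]C`. On one side stand methanol, `C[OH:6]`, and an imine, `[H]/N=[C:7](\C)[CH:5](C)C`, in which C7 carries the nitrogen double bond, a methyl group and the isopropyl carbon C5. On the other side stand propane, `C[CH2:5]C`, and `[H]/N=[C:7](\C)[O:6]C`, where the methoxy oxygen O6 sits on C7 in place of the isopropyl group. Four bonds change between the two drawings. C5-H6 forms and C7-O6 forms. O6-H6 breaks and C5-C7 breaks. The four reacting atoms, H6, O6, C7 and C5, make a ring of four atoms at the transition state.

The forecaster reasoned that a four-membered ring of this kind is a costly arrangement. It also reasoned that C5 would have to take on carbanion-like character while picking up H6. A secondary alkyl group, in the forecaster's view, would carry such character poorly. With no catalyst and no solvent to help, the forecaster expected a very high barrier. It thought that the driving force of the reaction would do little to bring that barrier down.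

On the geometry, the forecaster argued that C7 should be able to take up the oxygen lone pair through the imine double bond. It therefore expected the contact between C7 and O6 to be largely made at the transition state, close to a normal single bond in length. The forecaster pictured H6 in flight between O6 and C5, still somewhat nearer to the oxygen, and it guessed the length of the new bond from C5 to H6 on that footing. The forecaster judged the oxygen attack to be advanced, the hydrogen transfer to be about at its middle and the energy change to be small. From these three points it concluded that the transition state would be central.

The RGD1 data set gives the saddle point and the energies: electronic energies at B3LYP-D3/TZVP in the gas phase, each side as the set optimised it, each molecule on its own. Ours, on the set's geometries, are the bond orders (Wiberg, IAO basis) and the IAO charges, at B3LYP-D3(BJ)/def2-SVP. The set assigned the saddle point to this reaction with a trained classifier, and it reports no path followed from it at a DFT level.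

The hydrogen comes up as the opening question about the four-membered ring. The optimised saddle point has a C5-H6 distance of 1.34 Å at the transition state, with an O6-H6 distance of 1.40 Å on the oxygen side. H6 is slightly nearer to C5, so the guess that it would still be nearer to the oxygen does not hold. For the new bond at C5, the forecast of 1.45 Å for C5-H6 was 0.11 Å too long, which counts as a hit.

Next comes the carbon that changes partners. Around C7 the structure shows a C7-O6 distance of 1.97 Å and a C5-C7 distance of 2.13 Å. The forecast of 1.55 Å for C7-O6 was 0.42 Å too short.

Lengths of different kinds of bond are awkward to set against each other, and bond orders put all four on one scale. For the two forming bonds, the bond order of C5-H6 at the transition state, 0.37, and that of C7-O6, 0.33, are about the same. For the two breaking bonds, the bond order of O6-H6 at the transition state, 0.23, is smaller than that of C5-C7, 0.34. Each bond order can also be read as a share of the change between the reactant and product drawings. On the forming side, C5-H6 has made 39% of its change in bond order at the transition state, and C7-O6 has made 32% of its change in bond order. On the breaking side, O6-H6 has made 73% of its change in bond order, and C5-C7 has made 66% of its change in bond order. Setting a breaking bond against a forming one at C7, at the transition state, C5-C7 is further along than C7-O6. The same kind of pairing at H6 says that at the transition state, O6-H6 is further along than C5-H6. Over the whole ring, the four forming and breaking bonds have made 52% of their change in bond order on average at the transition state. As to where the saddle point lies between the two sides, the blind forecast that the transition state would be central holds: the saddle point is central.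

That leaves the energies. Between the two sides of the equation the data set has a -7.0 kcal/mol reaction energy. For the back reaction, propane and the methoxy imine face a reverse barrier of 85.6 kcal/mol above the separate products. In the forward direction, methanol and the imine meet a 78.6 kcal/mol barrier above the separate reactants. Against that figure, the blind forecast of 80.0 kcal/mol for the barrier was 1.4 kcal/mol too high, which counts as a hit.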